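Two bonds have to be made in `CC/[CH:1]=[CH:3]/[CH:7]=[CH2:9].C[C:2](C(=O)C(F)(F)F)=[CH2:8]>>CC[C@H:1]1[CH:3]=[CH:7][CH2:9][C@@:2](C)(C(=O)C(F)(F)F)[CH2:8]1`: C9-C2 and C1-C8. In the same step C2-C8, C3-C1 and C9-C7 each drop to a single bond, and C7-C3 rises to a double bond. The step drawn here, read from left to right, is a Diels-Alder reaction.

What shape does the saddle point between the two sides take? There the reacting atoms form a ring of six atoms, in an endo transition state, with the ketone's carbonyl group s-cis to the reacting C2-C8 double bond. The saddle point and the minima on both sides were optimised at B3LYP-D3(BJ)/def2-SVP, and every other level here is a single point on those geometries.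

How high is the barrier on these structures, and how far does that number differ from level to level? The setting, unless another is named: electronic energy, B3LYP-D3(BJ)/def2-SVP, the gas phase, with a barrier measured from the separated molecules.

What does each change of level do to the barrier? The opening change is of basis set alone: from B3LYP-D3(BJ)/def2-SVP to B3LYP-D3(BJ)/6-31G(d)//B3LYP-D3(BJ)/def2-SVP the barrier, counted from the separated molecules, moves by 0.3 kcal/mol: the two values count as about the same; both barriers are in electronic energy in the gas phase. Next comes a second functional on that same basis set: from B3LYP-D3(BJ)/def2-SVP to M06-2X/6-31G(d)//B3LYP-D3(BJ)/def2-SVP the barrier, counted from the separated molecules, rises by 2.9 kcal/mol; both barriers are in electronic energy in the gas phase. A third functional then enters on the geometry's own basis set: from B3LYP-D3(BJ)/def2-SVP to ωB97X-D/def2-SVP//B3LYP-D3(BJ)/def2-SVP the barrier, counted from the separated molecules, rises by 3.8 kcal/mol; both barriers are in electronic energy in the gas phase. That third functional also appears with another basis set: from B3LYP-D3(BJ)/def2-SVP to ωB97X-D/6-311+G(d,p)//B3LYP-D3(BJ)/def2-SVP the barrier, counted from the separated molecules, rises by 5.9 kcal/mol; both barriers are in electronic energy in the gas phase. The closing level keeps it once again and takes a further basis set: from B3LYP-D3(BJ)/def2-SVP to ωB97X-D/def2-TZVP//B3LYP-D3(BJ)/def2-SVP the barrier, counted from the separated molecules, rises by 8.3 kcal/mol; both barriers are in electronic energy in the gas phase.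

What, then, are the barriers themselves, level by level? The starting point is a barrier of 8.5 kcal/mol above the separated molecules, in electronic energy at B3LYP-D3(BJ)/def2-SVP in the gas phase. The change of basis set alone leaves a barrier of 8.2 kcal/mol above the separated molecules, in electronic energy at B3LYP-D3(BJ)/6-31G(d)//B3LYP-D3(BJ)/def2-SVP in the gas phase. The second functional comes to a barrier of 11.4 kcal/mol above the separated molecules, in electronic energy at M06-2X/6-31G(d)//B3LYP-D3(BJ)/def2-SVP in the gas phase. The third functional, on the geometry's own basis set, comes to a barrier of 12.3 kcal/mol above the separated molecules, in electronic energy at ωB97X-D/def2-SVP//B3LYP-D3(BJ)/def2-SVP in the gas phase. Its next basis set brings a barrier of 14.4 kcal/mol above the separated molecules, in electronic energy at ωB97X-D/6-311+G(d,p)//B3LYP-D3(BJ)/def2-SVP in the gas phase. Its closing basis set brings a barrier of 16.8 kcal/mol above the separated molecules, in electronic energy at ωB97X-D/def2-TZVP//B3LYP-D3(BJ)/def2-SVP in the gas phase.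

That leaves the other end of the path, the cyclic product, taken in the same order of levels. The geometry's own level has a reaction energy that comes to -40.1 kcal/mol between the separate, relaxed molecules of the two sides, in electronic energy at B3LYP-D3(BJ)/def2-SVP in the gas phase, and the change of basis set alone has a reaction energy that comes to -40.0 kcal/mol between the separate, relaxed molecules of the two sides, in electronic energy at B3LYP-D3(BJ)/6-31G(d)//B3LYP-D3(BJ)/def2-SVP in the gas phase. The second functional gives a reaction energy that comes to -46.7 kcal/mol between the separate, relaxed molecules of the two sides, in electronic energy at M06-2X/6-31G(d)//B3LYP-D3(BJ)/def2-SVP in the gas phase. For the third functional the three basis sets give a reaction energy that comes to -48.8 kcal/mol between the separate, relaxed molecules of the two sides, in electronic energy at ωB97X-D/def2-SVP//B3LYP-D3(BJ)/def2-SVP in the gas phase, a reaction energy that comes to -43.5 kcal/mol between the separate, relaxed molecules of the two sides, in electronic energy at ωB97X-D/6-311+G(d,p)//B3LYP-D3(BJ)/def2-SVP in the gas phase and a reaction energy that comes to -41.0 kcal/mol between the separate, relaxed molecules of the two sides, in electronic energy at ωB97X-D/def2-TZVP//B3LYP-D3(BJ)/def2-SVP in the gas phase.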